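The groups around the reacting atoms can be read from the drawing: `C[C:4]1=[CH:8][C:1](=O)[C@@:3]1(C)Br>>C/[C:4]([CH:8]=[C:1]=O)=[C:3](/C)Br`. As drawn, from left to right, this step is an electrocyclic ring opening of a cyclobutenone to a vinylketene. In the four-membered ring of the reactant, C3 carries a methyl group and a bromine atom and is bonded to the carbonyl carbon C1 and to C4. C4 carries the second methyl group and is joined by the ring double bond to C8, which bears one hydrogen and links to C1. C3 is the one stereocentre as drawn. The C1-C3 bond breaks, and the ring opens. C1-C8 rises to a double bond beside the carbon-oxygen double bond at C1, giving the ketene unit of the product. C4-C3 rises to a double bond, and C8-C4 drops to a single bond. In the product as drawn, the two methyl groups stand trans across C4-C3, and C3 is no longer a stereocentre. A barrier is counted from the reactant at its lowest located minimum; the barriers told here are electronic energies, all at B3LYP-D3(BJ)/def2-SVP; no structure was relaxed in a solvent model: each such model acts on the gas-phase geometries as they are. This step's barrier is 27.5 kcal/mol in the gas phase and 28.6 kcal/mol in a conductor-like polarizable continuum model of toluene: a change of +1.1 kcal/mol. Among the steps counted for the class, 919 in all, the shift of the barrier has +0.8 kcal/mol as its median and +0.3 kcal/mol to +1.1 kcal/mol as the span of eight in ten; this step belongs to those counted and lies at the upper edge of that span. Should a further step of the class come up, add 0.8 kcal/mol to its barrier in the gas phase to estimate the one in the conductor-like model of toluene; the margin that goes with the estimate is 0.5 kcal/mol, the span's greatest distance from the median; such a margin leaves the continuum model's own error aside; the margin of this class is larger than half of its median shift (0.5 kcal/mol against 0.8 kcal/mol): in eight of ten counted steps the barrier shifts the same way, by +0.3 kcal/mol at one end and +1.1 kcal/mol at the other. Worked through for this step, 27.5 kcal/mol plus 0.8 kcal/mol equals 28.3 kcal/mol; the calculation in the conductor-like model of toluene gives 28.6 kcal/mol, so that 0.3 kcal/mol lies between the two, inside the margin; without the 0.8 kcal/mol of the rule the gap is 1.1 kcal/mol.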